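`COC(=O)[C:2](C#N)=[N+:3]=[N-:9].CC(=O)[C:4](C)=[CH2:5]`

The ring in which the bonds change has five atoms, C2, N3, N9, C5 and C4, and their labels stand in the reaction as drawn: `COC(=O)[C:2](C#N)=[N+:3]=[N-:9].CC(=O)[C:4](C)=[CH2:5]>>COC(=O)[C@:2]1(C#N)[N:3]=[N:9][CH2:5][C@:4]1(C)C(C)=O`.

On the left, C2 carries the ester group and the cyano group and is joined to N3, which in turn is joined to the end atom N9. N3 bears a formal positive charge and N9 a formal negative charge. In the second molecule, C4 carries a methyl group and an acetyl group, and a double bond joins it to the methylene end C5, which has two hydrogens. As drawn, from left to right, this step is a 1,3-dipolar cycloaddition of a diazo compound to an alkene.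

Two bonds form, C2-C4 and N9-C5. C2-N3 drops to a single bond, and C4-C5 drops to a single bond. N3 stays joined to C2 and N9 to N3, so the ring of the drawn product runs C2, N3, N9, C5, C4 and back to C2. That ring holds a double bond between N3 and N9, and the formal charges are gone. The ester group and the cyano group stay on C2 on both sides of the arrow, and the methyl and acetyl groups stay on C4. C2 and C4 are neighbouring ring atoms, each with two groups outside the ring, and C5 is the ring's methylene group.

Here the level is B3LYP-D3(BJ)/def2-SVP in the gas phase, energies are told in electronic energy and a barrier is measured from the complex of the two partners, save where something else is named. Bond orders are Wiberg bond orders in the IAO basis. Along the path the atoms to watch are C2 and C4, and N9 and C5: at 3% of the stretch of the path in which the bonds change, the electronic energy at B3LYP-D3(BJ)/def2-SVP in the gas phase is 9.9 kcal/mol above the complex of the two partners, with C2-C4 at 2.80 Å (bond order 0.04), N9-C5 at 2.43 Å (0.08).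

Where does the transition state lie? The transition state lies at 45% of the stretch of the path in which the bonds change.

How high does it stand? The calculation gives a 22.3 kcal/mol barrier above the complex of the two partners, in electronic energy at B3LYP-D3(BJ)/def2-SVP in the gas phase. Beside it stands a 26.1 kcal/mol barrier above the complex of the two partners, in electronic energy at ωB97M-V/def2-TZVP//B3LYP-D3(BJ)/def2-SVP in the gas phase.

How far has the making of the new bonds come at the transition state? At the transition state the two forming bonds stand, on average, at 40% of their change in bond order; under 40% counts as early and over 60% as late, so it is central; the per cent of the stretch measures something else, the place on the way. The path runs in one stage.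

Now C2 and C4, and N9 and C5, once again: at 51% of the stretch of the path in which the bonds change, the electronic energy at B3LYP-D3(BJ)/def2-SVP in the gas phase is 21.7 kcal/mol above the complex of the two partners, with C2-C4 at 2.36 Å (bond order 0.34), N9-C5 at 1.84 Å (0.61).

The point at 51% of that stretch is not the path's end: its energy stands 30.9 kcal/mol above the minimum at the product end of the path. The step has a reaction energy that comes to -9.2 kcal/mol between the minima at the two ends of the path, in electronic energy at B3LYP-D3(BJ)/def2-SVP in the gas phase. This step's reaction energy is better taken from ωB97M-V/def2-TZVP, which on the same geometries gives -18.7 kcal/mol.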